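Take the structures first: `CC(=O)N[C:9](CCC/[CH:1]=[CH:5]/[CH:6]=[CH2:2])=[CH2:8]>>CC(=O)N[C@:9]12CCC[C@H:1]1[CH:5]=[CH:6][CH2:2][CH2:8]2`. The forecaster pictured one chain with two reactive ends that would have to meet.

The step drawn here, read from left to right, is an intramolecular Diels-Alder reaction.

Reading the drawing from the left, C1, C5, C6 and C2 make a run of four carbons, with C5-C1 and C2-C6 drawn double. C2 is a bare methylene end, while C1 carries the chain. Three methylene groups lead from C1 to C9, and C9 holds the acetamido group on its nitrogen. C8-C9 is drawn double, with C8 as a second methylene end. Two bonds form, C1-C9 and C2-C8. C5-C1, C2-C6 and C8-C9 drop to single bonds, and C6-C5 rises to a double bond. The drawn product has a six-membered ring fused to a five-membered ring.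

The forecaster reasoned that the acetamido nitrogen would push electron density onto C8 and would leave C9 the poorer carbon. It thought C2 would be the freer and more nucleophilic end of the diene. The forecaster argued that the two nucleophilic ends would have to bond to each other, so neither partner would be strongly activated. It expected a barrier typical of partners with no strong activation. The forecaster assumed the tether would remove much of the entropic cost.

For the saddle point, the forecaster reasoned that the short tether would pull C1 and C9 together. It expected C1-C9 to be the more advanced of the two new bonds, with C2-C8 lagging. The forecaster concluded that the transition state should be central, with the bonding midway between reactant and product.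

Now to the computed path. What follows is free energy (low modes after Grimme, 1 atm) at ωB97M-V/def2-TZVP on geometries from B3LYP-D3(BJ)/def2-SVP in the gas phase wherever nothing else is named, with each barrier counted from the reactant at its lowest located minimum. The climb from the open chain comes out as a 31.6 kcal/mol barrier in free energy (low modes after Grimme, 1 atm) above the reactant at its lowest located minimum at ωB97M-V/def2-TZVP//B3LYP-D3(BJ)/def2-SVP in the gas phase. The blind forecast of 28.0 kcal/mol for the barrier in free energy (low modes after Grimme, 1 atm) above the reactant at its lowest located minimum at ωB97M-V/def2-TZVP//B3LYP-D3(BJ)/def2-SVP in the gas phase came out 3.6 kcal/mol too low.

The path runs in one stage. For the balance of the whole step, the calculation has a -32.1 kcal/mol reaction energy in free energy (low modes after Grimme, 1 atm) between the separate, relaxed molecules of the two sides at ωB97M-V/def2-TZVP//B3LYP-D3(BJ)/def2-SVP in the gas phase.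

The saddle point found is cis: the two rings meet at a reacting carbon-carbon bond, and the two atoms on its carbons that lie in neither ring are on the same side of that bond.

A chemist looks next at the two new bonds in that structure. The bond between the two methylene ends appears with C2-C8 measuring 1.53 Å at the product end of the path, and the optimised saddle point has C2-C8 measuring 2.12 Å at the transition state. The forecast of 2.50 Å for C2-C8 came out 0.38 Å too long.

The bond shared by both new rings appears with C1-C9 measuring 1.58 Å at the product end of the path, and the saddle point has C1-C9 measuring 2.39 Å at the transition state. The forecast of 2.22 Å for C1-C9 came out 0.17 Å too short. Side by side, C1-C9 at the transition state, 2.39 Å, is longer than C2-C8, 2.12 Å.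

Bond orders give a second view of the same structure. The charges are IAO charges and the bond orders are of Wiberg's kind, in the IAO basis, at B3LYP-D3(BJ)/def2-SVP. The two new bonds appear as C2-C8 with a bond order of 0.44 at the transition state and C1-C9 with a bond order of 0.28. Among the bonds already in the chain, the saddle point has C6-C5 with a bond order of 1.38 and C2-C6 with a bond order of 1.45. The same structure has C5-C1 with a bond order of 1.51 and C8-C9 with a bond order of 1.45.

How far have the new bonds come? C2-C8 has made 44% of its change in bond order, and C1-C9 has made 29% of its change in bond order. The forecast that C1-C9 would be the more advanced bond does not hold: C2-C8 leads. The two forming bonds have made 36% of their change in bond order on average, and the structure has a synchronicity of 0.80 at the transition state. The blind forecast that the transition state would be central does not hold: this is an early transition state.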